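Every member starts from the same nitrone, `C/[CH:4]=[N+:7](/C)[O-:8]`. C4 carries a methyl group and one hydrogen and is double-bonded to N7, which carries a second methyl group and O8. N7 bears the formal plus charge and O8 the formal minus. The other partner is a terminal alkyne. In `COC(=O)OC[C:1]#[CH:3]`, C3 carries the terminal hydrogen and C1 carries a methylene, and on that methylene stands the methoxycarbonyloxy group.

What happens to these two molecules? The reaction as drawn is `C/[CH:4]=[N+:7](/C)[O-:8].COC(=O)OC[C:1]#[CH:3]>>COC(=O)OC[C:1]1=[CH:3][C@H:4](C)[N:7](C)[O:8]1`. C4-C3 and O8-C1 are the two new bonds. C4-N7 drops to a single bond, and C3-C1 drops to a double bond. At the transition state the reacting atoms form a ring of five atoms. The product keeps the methylene on C1, a ring carbon now bonded to O8, and all six members share these changes.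

What differs from member to member? The group on the methylene differs, and that group touches no reacting atom: the methylene stands between it and C1. Three members put an oxygen straight on the methylene. These are the methoxycarbonyloxy member, the trifluoromethoxy member `C#CCOC(F)(F)F` and the ethoxy member `C#CCOCC`. Their oxygen goes on to a carbonyl carbon, to a carbon with three fluorines and to an ethyl group. Two members put a five-membered ring on the methylene. In the 3-furyl member `C#CCc1ccoc1` the ring is bound through a carbon that has no bond to the ring oxygen. In the oxazol-2-yl member `C#CCc1ncco1` it is bound through the carbon between the ring oxygen and the ring nitrogen. The methoxymethyl member `C#CCCOC` stands alone: its methylene carries a second methylene, and the oxygen comes only behind that.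

What should such a remote group do to the barrier? The forecaster reasoned that the group could reach the reaction only through an inductive pull or push along that single carbon. It reasoned that the filled orbital of the nitrone would meet the empty orbital of the alkyne. It argued that anything pulling electron density out of the triple bond would lower the barrier and that anything leaving the alkyne electron-rich would raise it. The trifluoromethoxy member was expected to have the lowest barrier of the six, with three fluorines on its oxygen. The forecaster expected the methoxycarbonyloxy member next because the lone pairs of its oxygen would be drawn into the carbonyl. The forecaster judged that the oxazol-2-yl ring would withdraw more than an ordinary ether oxygen because it would be joined through its most electron-deficient carbon. The ethoxy member should come behind it as a moderate acceptor. The 3-furyl member should come behind that, with a ring that would withdraw only weakly. The forecaster reasoned that the oxygen of the methoxymethyl member would pull weakest from its place one carbon out and that this member would have the highest barrier.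

How high are the barriers? Unless something else is named, an energy here is an electronic energy at ωB97M-V/def2-TZVP on geometries from B3LYP-D3(BJ)/def2-SVP in the gas phase and a barrier is counted from the separated molecules. On the six barriers, the blind forecast that the barriers would rise in the order the trifluoromethoxy member, the methoxycarbonyloxy member, the oxazol-2-yl member, the ethoxy member, the 3-furyl member and the methoxymethyl member holds as far as the calculation tells them apart: in rising order of the barrier in electronic energy above the separated molecules at ωB97M-V/def2-TZVP//B3LYP-D3(BJ)/def2-SVP in the gas phase: the trifluoromethoxy member, 10.5 kcal/mol, and the methoxycarbonyloxy member, 10.9 kcal/mol, about the same; the oxazol-2-yl member, 12.1 kcal/mol; the 3-furyl member, 13.3 kcal/mol, and the ethoxy member, 13.5 kcal/mol, and the methoxymethyl member, 13.7 kcal/mol, about the same. The whole series spans a range of 3.2 kcal/mol between the lowest and the highest value of the barrier in electronic energy above the separated molecules at ωB97M-V/def2-TZVP//B3LYP-D3(BJ)/def2-SVP in the gas phase in the series.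

Where on the path does the saddle point stand? The bond orders are of Wiberg's kind, in the IAO basis, at B3LYP-D3(BJ)/def2-SVP. The transition state is early in all six members. With an oxygen straight on the methylene, the optimised structures have lengths of 2.15 Å for C4-C3 and 2.17 Å for O8-C1 at the transition state of the trifluoromethoxy member, lengths of 2.16 Å for C4-C3 and 2.17 Å for O8-C1 at the transition state of the methoxycarbonyloxy member and lengths of 2.16 Å for C4-C3 and 2.17 Å for O8-C1 at the transition state of the ethoxy member. With a ring on the methylene, they have lengths of 2.16 Å for C4-C3 and 2.19 Å for O8-C1 at the transition state of the 3-furyl member and lengths of 2.18 Å for C4-C3 and 2.15 Å for O8-C1 at the transition state of the oxazol-2-yl member. The remaining member has lengths of 2.15 Å for C4-C3 and 2.20 Å for O8-C1 at the transition state of the methoxymethyl member.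

How far have the two new bonds come in terms of bond order? C4-C3 stands at 36% of its change in bond order at the transition state of the trifluoromethoxy member, and O8-C1 stands at 26% of its change in bond order. C4-C3 stands at 35% of its change in bond order at the transition state of the oxazol-2-yl member, and O8-C1 stands at 28% of its change in bond order. C4-C3 stands at 35% of its change in bond order at the transition state of the methoxymethyl member, and O8-C1 stands at 26% of its change in bond order.

One quantity remains, and it compares the two ends of the reaction: the separate nitrone and alkyne on one side, the closed ring on the other. Each product, such as `C[C@@H]1C=C(COC(F)(F)F)ON1C` or `COCCC1=C[C@H](C)N(C)O1`, holds the same ring and differs only in the group on the methylene. In rising order of the reaction energy in electronic energy between the separate, relaxed molecules of the two sides at ωB97M-V/def2-TZVP//B3LYP-D3(BJ)/def2-SVP in the gas phase: the trifluoromethoxy member, -51.5 kcal/mol, and the 3-furyl member, -51.4 kcal/mol, and the oxazol-2-yl member, -51.4 kcal/mol, and the methoxycarbonyloxy member, -51.1 kcal/mol, about the same; the methoxymethyl member, -49.7 kcal/mol, and the ethoxy member, -49.5 kcal/mol, about the same.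

Does the reaction energy go along with the barrier here?

Among the six members, in every pair that differs in both, the lower barrier in electronic energy above the separated molecules at ωB97M-V/def2-TZVP//B3LYP-D3(BJ)/def2-SVP in the gas phase goes with the lower reaction energy between the separate, relaxed molecules of the two sides; in five further pairs the barrier differs though the reaction energy does not.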